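`CC(=O)[C:1]#[N+:5][O-:8].C[C:2](C=O)=[CH2:6]`

Look at the ring of five atoms in which everything happens: C1, N5 and O8 from `CC(=O)[C:1]#[N+:5][O-:8]`, and C2 and C6 from `C[C:2](C=O)=[CH2:6]`. Read the product `CC(=O)[C:1]1=[N:5][O:8][C@:2](C)(C=O)[CH2:6]1` and you see what has to change. C1-C6 forms and O8-C2 forms, and these two new bonds close the ring. C6-C2 drops to a single bond, and C1-N5 drops from a triple to a double bond. C2 carries the methyl group and the aldehyde group, while C6 is the methylene end; C1 carries the acetyl group.

Now, how high is the saddle point of this step? And is there one answer, or several? Before any figure you need a convention, which is this: barriers are counted from the separated molecules; unless something else is named they are given in electronic energy, in the gas phase, at ωB97M-V/def2-TZVP//B3LYP-D3(BJ)/def2-SVP.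

In that convention the calculation finds a 12.4 kcal/mol barrier in electronic energy above the separated molecules at ωB97M-V/def2-TZVP//B3LYP-D3(BJ)/def2-SVP in the gas phase. That is where you start.

What comes next? Zero-point energy is the vibrational energy that a molecule keeps even in its lowest vibrational state. With it included you get a 13.1 kcal/mol barrier in electronic energy with zero-point energy above the separated molecules at ωB97M-V/def2-TZVP//B3LYP-D3(BJ)/def2-SVP in the gas phase. As for the size of that correction, going from electronic energy to electronic energy with zero-point energy at B3LYP-D3(BJ)/def2-SVP in the gas phase moves the barrier, counted from the separated molecules, by 0.8 kcal/mol, which counts as about the same.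

What does the thermal correction do to the figure? The same saddle point now stands as a 12.7 kcal/mol barrier in enthalpy above the separated molecules at ωB97M-V/def2-TZVP//B3LYP-D3(BJ)/def2-SVP in the gas phase.

And free energy? Here the figure is a different one: going from electronic energy to free energy (harmonic, 1 atm) at B3LYP-D3(BJ)/def2-SVP in the gas phase raises the barrier, counted from the separated molecules, by 13.4 kcal/mol. The computed result is a 25.8 kcal/mol barrier in free energy (harmonic, 1 atm) above the separated molecules at ωB97M-V/def2-TZVP//B3LYP-D3(BJ)/def2-SVP in the gas phase.

How are the low vibrational modes handled? You can treat them after Grimme, and then the saddle point shows a 26.4 kcal/mol barrier in free energy (low modes after Grimme, 1 atm) above the separated molecules at ωB97M-V/def2-TZVP//B3LYP-D3(BJ)/def2-SVP in the gas phase.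

One choice remains, the standard state. With harmonic modes, the change of standard state leaves you with a 23.9 kcal/mol barrier in free energy (harmonic, 1 M) above the separated molecules at ωB97M-V/def2-TZVP//B3LYP-D3(BJ)/def2-SVP in the gas phase. Combine both choices, and for the same five-atom ring the answer is a 24.5 kcal/mol barrier in free energy (low modes after Grimme, 1 M) above the separated molecules at ωB97M-V/def2-TZVP//B3LYP-D3(BJ)/def2-SVP in the gas phase.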